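Which bonds have to be made and broken on going from left to right in `CC(C)[C:4]#[N+:2][N-:8][C:3](C)=[CH2:6]>>CC(C)[C:4]1=[N:2][N:8]=[C:3](C)[CH2:6]1`? The step drawn here, read from left to right, is a 1,5-electrocyclisation of an N-vinyl nitrile imine.

C4-C6 has to be made, and no bond has to be broken outright. The reactant is an open chain running from C4 through N2, N8 and C3 to C6, with a formal plus charge on N2 and a formal minus charge on N8. C4 is triply bonded to N2 and carries an isopropyl group. C3 carries a methyl group and is doubly bonded to C6, a methylene end with two hydrogens. The product is a neutral five-membered ring of C4, N2, N8, C3 and C6, and C4-C6 is the new bond that closes it. C4-N2 is drawn double there. N8-C3 rises to a double bond. C3-C6 drops to a single bond. C6 stands in the ring as a methylene group between C3 and C4.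

A reaction energy is the difference between the reactant and the product, each at its lowest located minimum; the two levels differ in how the energy is computed, not in the structures: the geometries are those of B3LYP-D3(BJ)/def2-SVP; the energies are electronic, in the gas phase. The reaction energy of this step is -38.2 kcal/mol at B3LYP/def2-SVP, -39.6 kcal/mol at B3LYP-D3(BJ)/def2-SVP; the shift is -1.4 kcal/mol. Among the 153 steps counted for this class, the same change of level shifts the reaction energy by -1.8 kcal/mol in the median, by -2.5 kcal/mol to -0.8 kcal/mol in eight of ten; this step, one of those counted, lies inside that span. As to a further step of the class, its reaction energy at B3LYP/def2-SVP less 1.8 kcal/mol stands for the one at B3LYP-D3(BJ)/def2-SVP; 1.0 kcal/mol is the margin (how far that span reaches from its median); what the margin covers is the shift's spread among the counted steps, not the error of either level; the margin, 1.0 kcal/mol, is more than half of the median's 1.8 kcal/mol: the rule tells which way the reaction energy shifts rather than by how much. For this step the rule yields -38.2 kcal/mol less 1.8 kcal/mol, that is -40.0 kcal/mol; at B3LYP-D3(BJ)/def2-SVP the calculation gives -39.6 kcal/mol; the two values lie 0.4 kcal/mol apart, inside the margin; without the median shift the two values lie 1.4 kcal/mol apart. This step's reaction energy is better taken from ωB97M-V/def2-TZVP, which on the same geometries gives -50.1 kcal/mol.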